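The reaction is `C/[N+:1]([O-:8])=[CH:2]/c1cccs1.[CH:9]#[CH:6]>>C[N:1]1[O:8][CH:6]=[CH:9][C@H:2]1c1cccs1`. On the left, C2 carries a thiophene ring, joined through a ring carbon next to sulfur, and one hydrogen. N1, its double-bond partner, carries a methyl group and O8, with a formal plus charge on N1 and a formal minus charge on O8. The other partner is bare: C9 and C6 each carry one hydrogen and are joined by a triple bond. The step drawn here, read from left to right, is a 1,3-dipolar cycloaddition of a nitrone to an alkyne.

The drawn product holds a ring of five atoms: N1, O8, C6, C9 and C2. C2-C9 forms and O8-C6 forms, and these are the two new bonds. C2-N1 drops to a single bond. C9-C6, a triple bond on the left, stands as a double bond on the right. The methyl group stays on N1 and the thiophene ring stays on C2, now a stereocentre as drawn.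

The saddle point and the minima on both sides were optimised at B3LYP-D3(BJ)/def2-SVP, and every other level here is a single point on those structures. At the saddle point the reacting atoms form a ring of five atoms. How high is the barrier at each level? What reaction energy does each level give? How far does each barrier stand from that of the geometry's own level?

The setting, unless another is named: electronic energy, B3LYP-D3(BJ)/def2-SVP, the gas phase, with a barrier measured from the complex of the two partners. The starting value is a barrier that comes to 20.8 kcal/mol above the complex of the two partners, in electronic energy at B3LYP-D3(BJ)/def2-SVP in the gas phase. The first single point brings a barrier that comes to 24.2 kcal/mol above the complex of the two partners, in electronic energy at B3LYP/def2-SVP//B3LYP-D3(BJ)/def2-SVP in the gas phase. The second brings a barrier that comes to 20.8 kcal/mol above the complex of the two partners, in electronic energy at PBE0-D3(BJ)/def2-TZVP//B3LYP-D3(BJ)/def2-SVP in the gas phase. Three single points remain, one functional taken with three basis sets. The first of them yields a barrier that comes to 21.9 kcal/mol above the complex of the two partners, in electronic energy at ωB97X-D/def2-SVP//B3LYP-D3(BJ)/def2-SVP in the gas phase. The second yields a barrier that comes to 24.9 kcal/mol above the complex of the two partners, in electronic energy at ωB97X-D/def2-TZVP//B3LYP-D3(BJ)/def2-SVP in the gas phase. The third yields a barrier that comes to 23.9 kcal/mol above the complex of the two partners, in electronic energy at ωB97X-D/6-311+G(d,p)//B3LYP-D3(BJ)/def2-SVP in the gas phase.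

Now the reaction energies, in the same order of levels. The starting value here is a reaction energy of -34.5 kcal/mol between the minima at the two ends of the path, in electronic energy at B3LYP-D3(BJ)/def2-SVP in the gas phase. Next comes a reaction energy of -32.5 kcal/mol between the minima at the two ends of the path, in electronic energy at B3LYP/def2-SVP//B3LYP-D3(BJ)/def2-SVP in the gas phase. The single point after that brings a reaction energy of -39.2 kcal/mol between the minima at the two ends of the path, in electronic energy at PBE0-D3(BJ)/def2-TZVP//B3LYP-D3(BJ)/def2-SVP in the gas phase. The three remaining basis-set entries yield, in turn, a reaction energy of -42.2 kcal/mol between the minima at the two ends of the path, in electronic energy at ωB97X-D/def2-SVP//B3LYP-D3(BJ)/def2-SVP in the gas phase. Then comes a reaction energy of -37.2 kcal/mol between the minima at the two ends of the path, in electronic energy at ωB97X-D/def2-TZVP//B3LYP-D3(BJ)/def2-SVP in the gas phase. The series closes with a reaction energy of -37.3 kcal/mol between the minima at the two ends of the path, in electronic energy at ωB97X-D/6-311+G(d,p)//B3LYP-D3(BJ)/def2-SVP in the gas phase.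

What remains is the distance of each barrier from the geometry's own level, again in the same order. For the first single point, going from B3LYP-D3(BJ)/def2-SVP to B3LYP/def2-SVP//B3LYP-D3(BJ)/def2-SVP, in electronic energy in the gas phase, raises the barrier, counted from the complex of the two partners, by 3.4 kcal/mol. For the second, going from B3LYP-D3(BJ)/def2-SVP to PBE0-D3(BJ)/def2-TZVP//B3LYP-D3(BJ)/def2-SVP, in electronic energy in the gas phase, moves the barrier, counted from the complex of the two partners, by 0.0 kcal/mol: the two values count as about the same. With the first basis set of the remaining three, going from B3LYP-D3(BJ)/def2-SVP to ωB97X-D/def2-SVP//B3LYP-D3(BJ)/def2-SVP, in electronic energy in the gas phase, raises the barrier, counted from the complex of the two partners, by 1.1 kcal/mol. With the second, going from B3LYP-D3(BJ)/def2-SVP to ωB97X-D/def2-TZVP//B3LYP-D3(BJ)/def2-SVP, in electronic energy in the gas phase, raises the barrier, counted from the complex of the two partners, by 4.1 kcal/mol. With the third, going from B3LYP-D3(BJ)/def2-SVP to ωB97X-D/6-311+G(d,p)//B3LYP-D3(BJ)/def2-SVP, in electronic energy in the gas phase, raises the barrier, counted from the complex of the two partners, by 3.1 kcal/mol.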